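Begin with the groups on and next to the reacting atoms, as the drawing gives them: `C[C:7](=[CH2:8])[CH2:1][S@@:9](C)=[N:6]C(=O)c1ccc(Cl)cc1>>C[C:7]([CH2:8][N:6](C(=O)c1ccc(Cl)cc1)[S:9]C)=[CH2:1]`. As drawn, from left to right, this step is a [2,3] rearrangement of an allyl sulfilimine to an N-allyl sulfenamide.

What do you see on the left? Sulfur S9 carries a methyl group and the methylene carbon C1, and it is drawn double to nitrogen N6. In this structure S9 also bears a stereo mark. N6 carries an acyl group: a carbonyl carbon joined to a benzene ring, with chlorine para to that carbonyl. Next to C1 stands C7, which has a methyl group of its own and no hydrogen, and C7 is drawn double to the terminal methylene C8.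

Now trace the chain of reacting atoms. It runs C8, C7, C1, S9, N6, five atoms in all, and its two ends are the atoms that become bonded.

Which bonds change? C8-N6 forms, and C1-S9 breaks. C7-C1 rises to a double bond, and C8-C7 drops to a single bond. What about sulfur and nitrogen? Their link is drawn double on the left and single on the right.

And what does the right side look like? N6 has three partners: the acyl group, S9 and C8. S9 has two, N6 and its methyl group, and its stereo mark is gone. C1 is now the terminal methylene.

Every structure stays as optimised in the gas phase; a solvent model changes the energy alone; as its zero a barrier has the reactant at its lowest located minimum; every barrier here is an electronic energy at B3LYP-D3(BJ)/def2-SVP. This step has a barrier of 19.1 kcal/mol in a conductor-like polarizable continuum model of acetonitrile and one of 18.3 kcal/mol in the SMD (solvation model based on density) continuum model of acetonitrile, a shift of -0.8 kcal/mol with the change of model. Looking at all 43 counted steps of this class, this change of model moves the barrier by -0.7 kcal/mol in the median; -0.8 kcal/mol to -0.4 kcal/mol covers eight of ten steps; this step is one of the counted; it lies at the lower edge of that span. With a further step of the class in view, its barrier in the conductor-like model of acetonitrile less 0.7 kcal/mol stands for the one in the SMD model of acetonitrile, the margin being 0.3 kcal/mol, the farthest that the span runs from its median; the margin speaks of the shift alone and leaves open whether either model is right. Taking this step as the case, 19.1 kcal/mol less 0.7 kcal/mol is 18.4 kcal/mol, and the calculation in the SMD model of acetonitrile has 18.3 kcal/mol, so that 0.1 kcal/mol lies between the two, inside the margin; without the 0.7 kcal/mol of the rule the gap is 0.8 kcal/mol. On the same geometries the more reliable ωB97M-V/def2-TZVP puts this step's gas-phase barrier 11.2 kcal/mol higher than B3LYP-D3(BJ)/def2-SVP does.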